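`C[CH:2]=[N+:5]=[N-:8].CN(C)C(=O)C[C:3]#[CH:1]>>CN(C)C(=O)C[C:3]1=[CH:1][N:8]=[N:5][C@H:2]1C`

`C[CH:2]=[N+:5]=[N-:8].Fc1cc(F)cc(C[C:3]#[CH:1])c1>>C[C@@H:2]1[N:5]=[N:8][CH:1]=[C:3]1Cc1cc(F)cc(F)c1`

The pair shown is made of two reactions of a single class: from left to right as drawn, a 1,3-dipolar cycloaddition of a diazo compound to an alkyne each time.

The single change between the two structures is one group: the dimethylcarbamoyl member carries a dimethylcarbamoyl group where the 3,5-difluorophenyl member carries a 3,5-difluorophenyl group. On the left-hand side of each reaction stand two molecules. One is the diazo compound, a chain of C2, N5 and N8, with a methyl group and a hydrogen on C2, a formal positive charge on N5 and a formal negative charge on N8. The other is a terminal alkyne, with a hydrogen on C1 and a methylene carbon on C3. On the right-hand side stands one neutral molecule, built around a five-membered ring of C2, N5, N8, C1 and C3. In both members, two bonds form, C2-C3 and N8-C1, each drawn as a single bond. C2-N5 drops to a single bond. C3-C1, a triple bond on the left-hand side, is a double bond on the right-hand side. The formal charges on N5 and N8 are gone. The methylene carbon is bonded to C3, and the changed group is bonded to the methylene carbon: it sits one atom removed from C3, on the alkyne on the left-hand side and outside the ring on the right-hand side.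

What is compared throughout is the electronic reaction energy at B3LYP-D3(BJ)/def2-SVP; a difference of 1.0 kcal/mol or less is too close to call; above that, the lower reaction energy is the more negative or less positive one; right-hand side less left-hand side, taken between the separate, relaxed molecules of the two sides: that is either member's reaction energy; in the solvent model no structure is relaxed again: reactants and products stand as optimised in the gas phase. In the gas phase the reaction energy of the dimethylcarbamoyl member is -58.4 kcal/mol and that of the 3,5-difluorophenyl member -56.7 kcal/mol, so that the dimethylcarbamoyl member lies 1.7 kcal/mol lower. For the reaction energy in a conductor-like polarizable continuum model of acetonitrile the calculation returns -59.5 kcal/mol for the dimethylcarbamoyl member and -58.7 kcal/mol for the 3,5-difluorophenyl member; the two differ by 0.8 kcal/mol: too close to call. Run the 3,5-difluorophenyl member's reaction forwards and the dimethylcarbamoyl member's backwards, on paper: the energy of that exchange is the 3,5-difluorophenyl member's reaction energy less the dimethylcarbamoyl member's. The shifts from the gas phase to the conductor-like model of acetonitrile are -1.1 kcal/mol (the dimethylcarbamoyl member) and -2.0 kcal/mol (the 3,5-difluorophenyl member); with its sign, the difference is +1.7 kcal/mol before and +0.8 kcal/mol after the change, 0.9 kcal/mol apart. The count for this class covers 329 pairs built from 315 reactions: the median shift of a reaction energy is 1.0 kcal/mol in size, the median change of a difference 0.6 kcal/mol; eight in ten differences change by 1.6 kcal/mol or less; 261 pairs can be ranked in the gas phase, and in the conductor-like model of acetonitrile the ranking is unchanged in 227, reversed in none and lost, as too close, in 34; that count includes this pair. If the pair is a new one of this class, take the difference in the conductor-like model of acetonitrile to be its value in the gas phase: within 1.6 kcal/mol of that value eight times out of ten; the ranking is kept in 227 of 261 ranked pairs; for a single reaction energy the median shift is 1.0 kcal/mol, above the difference's 0.6 kcal/mol yet under two times that; agreement between the two settings is counted; the accuracy of the continuum model is a separate matter. This pair's own difference changes by 0.9 kcal/mol between the two settings, within the rule's 1.6 kcal/mol; in the gas phase the lower reaction energy belongs to the dimethylcarbamoyl member; in the conductor-like model of acetonitrile the call is too close.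

How often such an estimate holds was counted on some computed cases of the class; for further cases it may hold less often.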